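`[CH:2]#[N+:1][CH2-:3].COC(=O)C[C:9]#[CH:4]`

Two bonds have to be made, C2-C4 and C3-C9, and the drawing shows none that breaks: `[CH:2]#[N+:1][CH2-:3].COC(=O)C[C:9]#[CH:4]>>COC(=O)C[C:9]1=[CH:4][CH:2]=[N:1][CH2:3]1`. Take nothing from the arrow alone; read the atoms one by one. In one partner, C2 carries a single hydrogen and is triple-bonded to N1, N1 bears the formal positive charge, and C3 is a methylene end with the formal negative charge. In the other partner, C4 is the terminal alkyne carbon with its hydrogen, and C9 is the inner alkyne carbon, attached to a methylene group that leads on to the methyl ester. C4-C9 and N1-C2 are each drawn as a triple bond on the left and as a double bond on the right. N1 stands between C2 and C3 on both sides of the arrow. The product has a five-membered ring with one nitrogen in it and carries no formal charges. The ester group is drawn alike on both sides.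

The step drawn here, read from left to right, is a 1,3-dipolar cycloaddition of a nitrile ylide to an alkyne.

Three matters stay open: the place of the transition state, the height of the barrier and the order in which the two new bonds arrive. Terms come before numbers. Energies are given in electronic energy at B3LYP-D3(BJ)/def2-SVP in the gas phase and a barrier is counted from the complex of the two partners, unless something else is named. The charges are IAO charges and the bond orders are of Wiberg's kind, in the IAO basis.

Now the atoms that must meet: how far apart do C2 and C4 stand, and C3 and C9, at the opening of the stretch in which the bonds change? Once 1% of the stretch of the path in which the bonds change lies behind, the electronic energy at B3LYP-D3(BJ)/def2-SVP in the gas phase has come to 7.9 kcal/mol above the complex of the two partners; C2-C4 measures 2.71 Å (bond order 0.07), C3-C9 measures 2.76 Å (0.05). Where, then, does the transition state lie on that stretch? The transition state is reached at 26% of the stretch of the path in which the bonds change. Early or late, if the bond orders of C2-C4 and C3-C9 are the judge? Early or late is judged here by the bond orders: on average the two forming bonds have come 20% of their way at the transition state (early under 40%, late over 60%), which makes it early; the place on the way, in per cent of the stretch, is a second measure.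

And how high is that point, for anyone unwilling to take it on trust? The computed profile has a barrier that comes to 12.7 kcal/mol above the complex of the two partners, in electronic energy at B3LYP-D3(BJ)/def2-SVP in the gas phase. Beside it stands a barrier that comes to 13.9 kcal/mol above the complex of the two partners, in electronic energy at ωB97M-V/def2-TZVP//B3LYP-D3(BJ)/def2-SVP in the gas phase.

Now the sharpest doubt: does one of C2-C4 and C3-C9 run ahead, or do the two change together? Along the path C3-C9 and C2-C4 change together. Where does each reach the midpoint of its change? C3-C9 reaches half of its change at 47% of the stretch of the path in which the bonds change, and C2-C4 reaches half of its change at 50% of that stretch. The path runs in one stage.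

A last check on the same two bonds: what do C2-C4 and C3-C9 measure at the point that lies near the close of the stretch? Once 97% of the stretch of the path in which the bonds change lies behind, the electronic energy at B3LYP-D3(BJ)/def2-SVP in the gas phase has come to 75.2 kcal/mol below the complex of the two partners; C2-C4 measures 1.61 Å (bond order 1.03), C3-C9 measures 1.63 Å (0.97). The point at 97% of that stretch is not the path's end: its energy stands 12.8 kcal/mol above the minimum at the product end of the path. The calculation gives a reaction energy that comes to -88.0 kcal/mol between the minima at the two ends of the path, in electronic energy at B3LYP-D3(BJ)/def2-SVP in the gas phase.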